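The bonds to be made in `CC(=O)[C:2]#[N+:5][O-:3].C[C:9]#[C:7]C1OCCO1>>CC(=O)[c:2]1[n:5][o:3][c:9](C)[c:7]1C1OCCO1` are C2-C7 and O3-C9, and none has to be broken outright: every link drawn in the two starting molecules is still there in the product. The step drawn here, read from left to right, is a 1,3-dipolar cycloaddition of a nitrile oxide to an alkyne.

Take the left-hand molecule first. `CC(=O)[C:2]#[N+:5][O-:3]` is the nitrile oxide: a chain of three atoms, C2, N5 and O3, with a triple bond drawn between C2 and N5, a formal plus charge on N5 and a formal minus charge on O3. C2 stands at one end of that chain and O3 at the other. C2 carries an acetyl group: the carbonyl carbon of a methyl ketone is bonded straight to this reacting atom.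

The other molecule, `C[C:9]#[C:7]C1OCCO1`, is the alkyne, with C7 and C9 joined by the triple bond and no hydrogen on either of them. C9 carries a methyl group. C7 carries a dioxolane ring, attached through the ring carbon that stands between the two ring oxygens. That acetal carbon has one hydrogen of its own. Neither the acetal nor the acetyl group has a bond on the list of those that form.

The two ends of each molecule differ, and the drawing says which end meets which. C2, with its acetyl group, meets C7, the carbon with the dioxolane ring. O3 meets C9, the carbon with the methyl group.

The product `CC(=O)[c:2]1[n:5][o:3][c:9](C)[c:7]1C1OCCO1` has a five-membered ring, an isoxazole, and carries no formal charges. Going round that ring, the atoms run C2, N5, O3, C9, C7 and back to C2. The acetyl group stands on C2 and the methyl group on C9, while C7, bonded to both of those carbons, bears the dioxolane ring. C2-N5 and C7-C9, drawn as triple bonds in the starting molecules, are ring bonds in the product.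

At the saddle point the reacting atoms form a ring of five atoms. The question for the path is how far C2-C7 and O3-C9 have come at that point.

A bond's progress is the share made of its change in Wiberg bond order from end to end of the path; the energies, electronic, in the gas phase, at B3LYP-D3(BJ)/def2-SVP, count from the complex of the two partners. 16.6 kcal/mol is the barrier, -76.7 kcal/mol the reaction energy. The saddle point in numbers: C2-C7 2.22 Å (bond order 0.25) and O3-C9 2.49 Å (bond order 0.15). The 158 steps of its class, computed alike, have a median of 18% for how far the two forming bonds have come at the saddle point, and eight of ten lie between 16% and 20%; here it is 17% on the mean: this step lies at the lower edge of that span, within a point of its end. Up to a reaction energy of -76.0 kcal/mol, their median, these steps make up the more downhill half, with saddle points at a median of 17%; the other half at 19%: in this class the bonds have come less far at the saddle points of the more downhill steps; this step is of the more downhill half. Its class beside two others computed alike, in the order of their median reaction energies; each gives that median and the median of how far the bonds have come at the saddle points: this step's class, 158 steps: -76.0 kcal/mol, 18%; a 1,3-shift of boron from carbon to oxygen in an alpha-boryl ketone, 65 steps: -15.1 kcal/mol, 51%; a 1,5-shift of an acyl group between the two oxygens of an enol ester of a 1,3-dicarbonyl compound, 213 steps: +0.2 kcal/mol, 50%. Eight of ten or more of the steps of this step's class keep within 2 points of its median; allow for as much on a next step of the class; less far the more downhill that next step is.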